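The bonds to be made and broken, named by their atom labels, are those of the reaction `O=[C:1]1C[C:8](O)=[N:7][O:9]1>>O=[C:1]1C[C:8]2(O)[N:7]1[O:9]2`. The steps of one class all share one pattern of changing bonds between the same elements; in this step a carbon-nitrogen bond forms, a carbon-oxygen bond forms, a carbon-oxygen bond breaks and a carbon-nitrogen double bond becomes a single bond; the members are steps that start from one molecule, taken from a public data set and computed anew. The sorting looks at the changing bonds and at which of them share an atom, at nothing beyond in the molecule; the members hold up to 9 non-hydrogen atoms.

C1-N7 and C8-O9 have to form, C1-O9 has to break, and C8-N7 drops to a single bond. The reactant is a five-membered ring that runs from C1 through a methylene carbon to C8, on to N7 and O9, and back to C1. C1 is a carbonyl carbon, bonded to the ring oxygen O9 and to the methylene carbon. C8 bears a hydroxyl group and the double bond to N7, and N7 carries no hydrogen. C1 and N7 are both bonded to O9, and C8 and O9 are both bonded to N7, so each new bond links two atoms that share a neighbour in the reactant. The product has a four-membered ring of C1, the methylene carbon, C8 and N7, and a three-membered ring of C8, N7 and O9; the two rings share the C8-N7 bond. C8 now bears the methylene carbon, the hydroxyl group, N7 and O9, all by single bonds. N7 is bonded to C1, C8 and O9, and the carbonyl carbon C1 bears N7 in place of O9.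

Counted from the minimum at the reactant end of the path: electronic energies, gas phase, geometries from B3LYP-D3(BJ)/def2-SVP throughout. -1.8 kcal/mol: by so much this step's barrier moves from M06-2X/def2-TZVP, 82.5 kcal/mol, to ωB97M-V/def2-TZVP, 80.7 kcal/mol. Among the 74 steps of its class computed alike the median move is -2.6 kcal/mol; between -3.7 kcal/mol and -1.8 kcal/mol lie eight of ten: this step lies at the upper edge of that span. A next step of this class computed alike: its barrier at M06-2X/def2-TZVP plus the class's median, give or take 1.1 kcal/mol, is what to expect at ωB97M-V/def2-TZVP: it held in eight of ten or more of these steps. With nothing added this step's barriers at M06-2X/def2-TZVP and at ωB97M-V/def2-TZVP lie 1.8 kcal/mol apart; the sum with the median, 79.9 kcal/mol, is 0.8 kcal/mol off, within the allowance. This step is one of the 74 steps counted.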